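`O=c1o[cH:1][cH:3][cH:4][cH:9]1.C1CC1[CH:7]=[CH2:8]>>O=C1O[C@H:1]2[CH:3]=[CH:4][C@@H:9]1[CH2:8][C@H:7]2C1CC1`

`O=c1o[cH:1][cH:3][cH:4][cH:9]1.N#Cc1cccc([CH:7]=[CH2:8])c1>>N#Cc1cccc([C@H:7]2[C@H:1]3OC(=O)[C@H:9]([CH:4]=[CH:3]3)[CH2:8]2)c1`

Each of the two reactions drawn here, read from left to right, is a Diels-Alder reaction of a 2-pyrone with an alkene.

One change separates the two structures: the group on C7, a cyclopropyl group in the cyclopropyl member and a 3-cyanophenyl group in the 3-cyanophenyl member. The cyclopropyl group is a three-membered carbon ring. The 3-cyanophenyl group is a benzene ring with a cyano group meta to the ring carbon bonded to C7. Either group sits directly on C7, a reacting atom. The cyano group is further off, out on the benzene ring.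

The pyrone is the same in both members: a six-membered ring of five carbons and one oxygen, with a carbonyl on the carbon beside that oxygen. C1 is bonded to the ring oxygen and C9 to the carbonyl carbon, with C3 and C4 between them, so the diene runs C1, C3, C4, C9. The alkene partner has its double bond between C7 and C8, and C8 is a bare methylene end.

For both members, C9-C8 and C1-C7 form. No drawn bond breaks. C8-C7, C3-C1 and C9-C4 each drop to a single bond, and C4-C3 rises to a double bond.

Each product is a bridged bicyclic lactone. C1 and C9 are its bridgeheads, spanned by three bridges: C3 and C4; C7 and C8; the ring oxygen and the carbonyl carbon.

Two barriers that lie 1.0 kcal/mol or less apart count as too close to call; all barriers here come from one level, B3LYP-D3(BJ)/def2-SVP, in the gas phase; the two barriers have one kind of zero: the separated molecules; both kinds of energy are asked on one set of geometries, optimised at B3LYP-D3(BJ)/def2-SVP, with the harmonic frequencies from there; 298.15 K and 1 atm, ideal gas, are the conditions of the free energies; at the saddle point the two molecules move as one: of two molecules' translation and rotation only one molecule's is left, and the free energy counts that loss where the electronic energy does not.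

In electronic energy one finds a barrier of 17.6 kcal/mol for the cyclopropyl member and of 14.7 kcal/mol for the 3-cyanophenyl member; between the two lies a gap of 2.9 kcal/mol, the 3-cyanophenyl member being the lower.

The barriers in free energy are 32.3 kcal/mol for the cyclopropyl member and 30.3 kcal/mol for the 3-cyanophenyl member: the two lie 2.0 kcal/mol apart, and the 3-cyanophenyl member has the lower barrier.

With the change of the kind of energy the cyclopropyl member's barrier moves by +14.7 kcal/mol and the 3-cyanophenyl member's by +15.6 kcal/mol; the gap, the 3-cyanophenyl member's barrier less the cyclopropyl member's, goes from -2.9 kcal/mol to -2.0 kcal/mol: a move of 0.9 kcal/mol.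

Among 178 counted pairs that 125 reactions of the class form, barriers move by 15.0 kcal/mol in the median, gaps by 0.4 kcal/mol, each taken without its sign; in eight of ten pairs the gap moves by 0.7 kcal/mol at most; 128 of the pairs have a gap that is called in electronic energy: in free energy the order is kept in 116 of these, turned round in 1 and too close to call in 11; this pair is among those counted.

When a further pair of the class is taken up, take the gap in electronic energy as the estimate of the gap in free energy, usually to within 0.7 kcal/mol; the barriers themselves move at least twice as far: 15.0 kcal/mol in the median against 0.4 kcal/mol; how true the harmonic treatment is lies outside these numbers.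

This pair's own move of the gap, 0.9 kcal/mol, lies beyond the 0.7 kcal/mol of eight in ten; and the order stands: the lower barrier is the 3-cyanophenyl member's in electronic energy and in free energy.

How often such an estimate holds was counted on some computed cases of the class; for further cases it may hold less often.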